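`C[N:3]=[C:5]=NCC#N.[O:8]=[CH:6][OH:1]`

A methyl group sits on N3 in `C[N:3]=[C:5]=NCC#N.[O:8]=[CH:6][OH:1]>>C[NH:3]/[C:5](=N/CC#N)[O:8][CH:6]=[O:1]`. C5 carries no hydrogen: it is double-bonded to N3 and to a second nitrogen, which bears a cyanomethyl group. The other reactant is formic acid, in which C6 carries a hydrogen, a double bond to O8 and a single bond to O1, and O1 carries H1. The step drawn here, read from left to right, is an addition of a carboxylic acid to a carbodiimide over a ring of six, giving the O-acylisourea.

What stands on the right? One molecule, `C[NH:3]/[C:5](=N/CC#N)[O:8][CH:6]=[O:1]`. In it C5 carries N3, O8 and a double bond to the nitrogen with the cyanomethyl group. N3 bears the methyl group and the former H1. O8 links C5 to C6, and C6 carries its hydrogen and a double bond to O1.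

Which bonds are new, and which are gone? Two bonds are new: N3-H1 forms, and C5-O8 forms at the doubly bonded oxygen of the acid. One is gone: O1-H1 breaks, as H1 passes from O1 to N3.

Which bonds change order between the same two atoms? N3-C5 drops to a single bond, O8-C6 drops to a single bond, and C6-O1 rises to a double bond.

By reaction energy is meant the difference between the separate, relaxed molecules of the two sides; one set of geometries, optimised at B3LYP-D3(BJ)/def2-SVP, serves both levels; all energies are electronic energies in the gas phase.

For this step the calculation gives a reaction energy of -20.2 kcal/mol at M06-2X/def2-TZVP and of -20.9 kcal/mol at ωB97M-V/def2-TZVP; that is a shift of -0.7 kcal/mol.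

Over 71 counted steps of this class, the median shift is -1.1 kcal/mol and eight of ten fall between -1.4 kcal/mol and -0.8 kcal/mol; not among those counted, this step lies over that span.

With a further step of this class in hand, the estimate of the reaction energy at ωB97M-V/def2-TZVP is the value at M06-2X/def2-TZVP less 1.1 kcal/mol, with a margin of 0.3 kcal/mol, that span's farthest reach from its median; the margin tells how well the one level can stand in for the other in this class, not how accurate either is.

This step by the rule: -20.2 kcal/mol less 1.1 kcal/mol comes to -21.3 kcal/mol, where ωB97M-V/def2-TZVP gives -20.9 kcal/mol; the two values lie 0.4 kcal/mol apart, outside the margin; taken over unchanged, the value at M06-2X/def2-TZVP would lie 0.7 kcal/mol from the one at ωB97M-V/def2-TZVP.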